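The forecaster saw the structures, the bonds that change, the level and the medium; the numbers of the calculation stayed hidden from it. The step is drawn as `FC(F)(F)c1cccc([C:4]([CH:7]=[C:6]=[O:9])=[O:2])c1.C[C:8](C(F)(F)F)=[O:10]>>C[C@:8]1(C(F)(F)F)[O:2][C:4](c2cccc(C(F)(F)F)c2)=[CH:7][C:6](=[O:9])[O:10]1`. The step drawn here, read from left to right, is a [4+2] cycloaddition of an alpha-oxoketene with a carbonyl compound to a 1,3-dioxin-4-one. Partner A is `[O:9]=[C:6]=[CH:7][C:4](=[O:2])c1cccc(C(F)(F)F)c1`, which bears O2, C4, C6, C7 and O9, and partner B is `C[C:8](=[O:10])C(F)(F)F`, which bears C8 and O10.

In partner A, O2 is double-bonded to C4, which bears the aryl ring and is joined through C7 to the ketene carbon C6, and C6 carries O9. Partner B has O10 double-bonded to C8, which bears a methyl group and a trifluoromethyl group. Two bonds form, O2-C8 and C6-O10, and a six-membered ring closes through O2, C4, C7, C6, O10 and C8. In the drawn product C4-C7 rises to a double bond, O2-C4 drops to a single bond, C7-C6 drops to a single bond and C8-O10 drops to a single bond.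

The forecaster pictured partner A as a four-atom component running from O2 to C6, with C8 and O10 as the two-atom component. The forecaster reasoned that the trifluoromethyl group on C8 should make that carbon unusually electrophilic and should drain electron density from O10. The forecaster judged that attack of O10 on C6 would be the easiest available motion, so the C6-O10 bond should be the shorter of the two at the saddle point and O2-C8 the longer. The forecaster expected the ketone partner and the weakened O10 to raise the barrier above that of a simple aldehyde. It expected the transition state to lie roughly midway along the path, with one bond considerably further on than the other.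

Start with the energies. Unless something else is named, an energy here is an enthalpy at ωB97M-V/def2-TZVP on geometries from B3LYP-D3(BJ)/def2-SVP in the gas phase, and a barrier is counted from the separated molecules. The calculation gives a -27.0 kcal/mol reaction energy in enthalpy between the separate, relaxed molecules of the two sides at ωB97M-V/def2-TZVP//B3LYP-D3(BJ)/def2-SVP in the gas phase. Between the two sides stands a barrier in enthalpy above the separated molecules at ωB97M-V/def2-TZVP//B3LYP-D3(BJ)/def2-SVP in the gas phase that comes to 3.3 kcal/mol. The blind forecast of 14.0 kcal/mol for the barrier in enthalpy above the separated molecules at ωB97M-V/def2-TZVP//B3LYP-D3(BJ)/def2-SVP in the gas phase was 10.7 kcal/mol too high.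

Now the geometry. The path runs in one stage. The optimised saddle point has an O2-C8 distance of 2.05 Å at the transition state. The forecast of 2.25 Å for O2-C8 was 0.20 Å too long. The other new bond shows a C6-O10 distance of 2.04 Å. The forecast of 1.80 Å for C6-O10 was 0.24 Å too short. The finished ring has an O2-C8 distance of 1.42 Å at the product end of the path and a C6-O10 distance of 1.39 Å.

What does it cost to bring the partners into this shape? The electronic distortion energy of partner B at B3LYP-D3(BJ)/def2-SVP in the gas phase, 5.5 kcal/mol, is smaller than that of partner A, 12.6 kcal/mol. Against that cost stands an electronic interaction energy of -22.3 kcal/mol between the two distorted partners at the transition state at B3LYP-D3(BJ)/def2-SVP in the gas phase. As for the frontier orbitals, the gap from the HOMO of partner A to the LUMO of partner B at B3LYP-D3(BJ)/def2-SVP, 5.7 eV, and the gap from the HOMO of partner B to the LUMO of partner A at B3LYP-D3(BJ)/def2-SVP, 5.6 eV, are about the same.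

Next, the charges and the bonding. For what follows, the charges are IAO charges and the bond orders are of Wiberg's kind, in the IAO basis, at B3LYP-D3(BJ)/def2-SVP. The partners carry a net charge of 0.01 e on partner A at the transition state and a net charge of -0.01 e on partner B at the transition state. The two new bonds show a bond order of 0.24 for O2-C8 at the transition state and a bond order of 0.23 for C6-O10. The framework of partner A carries a bond order of 1.24 for C4-C7, a bond order of 1.53 for O2-C4 and a bond order of 1.42 for C7-C6. Beside these stand a bond order of 1.62 for C8-O10 and a bond order of 2.08 for O9-C6. O2-C8 has covered 24% of the way to its product bond order, and C6-O10 has covered 24% of the way to its product bond order. O2-C8 and C6-O10 are about equally far along at the transition state. The two bonds are more evenly advanced than the forecaster expected. Across the pair, on average the two forming bonds stand at 24% of their change in bond order at the transition state.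

The place of the saddle point along the path remains. The blind forecast that the transition state would be central does not hold: this is an early transition state.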